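The nitrone `C/[N+:4]([O-:7])=[CH:9]/C1CC1` carries a methyl group on N4 and a cyclopropyl group on C9, and its oxygen O7 stands on N4. The alkene `C[C:2](C(F)F)=[CH2:6]` carries a methyl group and a difluoromethyl group on C2, while its other end, C6, is a bare methylene. The alkene `C[C:2](CC#N)=[CH2:6]` differs in one place: a cyanomethyl group stands on C2 in place of the difluoromethyl group.

Which bonds change? The two reactions as drawn are `C/[N+:4]([O-:7])=[CH:9]/C1CC1.C[C:2](C(F)F)=[CH2:6]>>C[N:4]1[O:7][CH2:6][C@:2](C)(C(F)F)[C@H:9]1C1CC1` and `C/[N+:4]([O-:7])=[CH:9]/C1CC1.C[C:2](CC#N)=[CH2:6]>>C[N:4]1[O:7][CH2:6][C@@:2](C)(CC#N)[C@@H:9]1C1CC1`. C9-C2 forms, O7-C6 forms, C9-N4 drops to a single bond and C2-C6 drops to a single bond. The product holds a ring of five atoms: N4, O7, C6, C2 and C9. The group that varies sits directly on C2, an atom that gains a bond.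

What should this one change do to the barrier? From the structures one would expect the two groups to act alike on the alkene. The forecaster reasoned that each group would pull on the pi system by a like amount. The forecaster thought that the difluoromethyl group would bring two fluorines close to the forming C9-C2 bond, whereas the slender cyanomethyl group could turn away from the incoming nitrone. The forecaster judged that this would give the cyanomethyl member a small advantage, and that the pull of the fluorines would partly offset it. The forecaster expected the two barriers to land very close, with the cyanomethyl member marginally lower.

Unless the sentence names something else, read every energy as electronic energy at ωB97M-V/def2-TZVP on geometries from B3LYP-D3(BJ)/def2-SVP in the gas phase and every barrier as measured from the separated molecules. The blind forecast that the two barriers would come out about the same does not hold: the barrier in electronic energy above the separated molecules at ωB97M-V/def2-TZVP//B3LYP-D3(BJ)/def2-SVP in the gas phase for the cyanomethyl member, 17.1 kcal/mol, is higher than that for the difluoromethyl member, 15.9 kcal/mol. On the size of the gap, the blind forecast of 0.7 kcal/mol for the gap between the two barriers in electronic energy above the separated molecules at ωB97M-V/def2-TZVP//B3LYP-D3(BJ)/def2-SVP in the gas phase came out 0.5 kcal/mol too small.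

Read from one member to the other, the barrier in electronic energy above the separated molecules at ωB97M-V/def2-TZVP//B3LYP-D3(BJ)/def2-SVP in the gas phase of the cyanomethyl member lies 1.2 kcal/mol above that of the difluoromethyl member.

What do the transition states look like? The group stands on C2. The bond to ask about next is C9-C2, and then O7-C6. By bond order is meant the Wiberg bond order in the IAO basis, at B3LYP-D3(BJ)/def2-SVP. In the optimised structures, the two members are about the same in the C9-C2 distance, the O7-C6 distance, the share of its change in bond order that C9-C2 has made and the share of its change in bond order that O7-C6 has made, all at the transition state. O7-C6 and C9-C2 are about equally far along at the transition state of the cyanomethyl member. On the position along the path, the transition state is central in both members.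

Where does the step end? Once the ring has closed, the reaction energy in electronic energy between the separate, relaxed molecules of the two sides at ωB97M-V/def2-TZVP//B3LYP-D3(BJ)/def2-SVP in the gas phase for the cyanomethyl member, -31.3 kcal/mol, is higher than that for the difluoromethyl member, -34.0 kcal/mol.

One further comparison concerns the barriers again: the barrier in electronic energy above the separated molecules at B3LYP-D3(BJ)/def2-SVP in the gas phase for the difluoromethyl member, 10.3 kcal/mol, is lower than that for the cyanomethyl member, 11.6 kcal/mol.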